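`C[CH2:2][C:9](=[O:7])/[C:3](O)=[CH:5]/N>>C[CH2:2][C@H:5](N)[C:3](O)=[C:9]=[O:7]` The reactant as drawn is an ethyl ketone whose carbonyl carbon is joined to an alkene carbon bearing a hydroxyl group, and the other alkene carbon bears an amino group. The product is a ketene with an amino-substituted stereocentre that carries the ethyl group. C2-C5 forms and C2-C9 breaks, so the ethyl group migrates from the carbonyl carbon to the amino-bearing carbon.

In e, and in the order reactant end of the path, transition state, product end, the labelled atoms bear these IAO charges, at B3LYP-D3(BJ)/def2-SVP: C2 -0.27, -0.37, -0.25; C9 0.32, 0.33, 0.35; C3 0.07, -0.05, 0.00; C5 -0.04, 0.07, 0.00; O7 -0.45, -0.38, -0.28. C3 is the hydroxyl-bearing carbon, bonded to the carbonyl carbon on one side and to the amino-bearing carbon on the other; the largest shift toward negative charge among the labelled atoms on the way to the transition state is C3's: 0.12 e. C5 is the carbon that bears the amino group and receives the ethyl methylene; among the labelled atoms C5 has become more positive by 0.11 e on the way to the transition state, more than any other.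

Once more in the order reactant end of the path, transition state, product end, the bonds that change have these Wiberg orders (IAO basis, at B3LYP-D3(BJ)/def2-SVP): C2-C5 0.00, 0.34, 0.99; C2-C9 0.98, 0.40, 0.00; C3-C9 1.10, 1.47, 1.65; C9-O7 1.70, 1.83, 2.03; C3-C5 1.56, 1.09, 0.96. C2 is the methylene carbon of the migrating ethyl group, and both bonds that form or break end at it; among the bonds that form or break the one furthest along at the transition state is C2-C9, which breaks, at 59% of its change in bond order; the one least far along is C2-C5, which forms, at 34%. The synchronicity at the transition state is 0.73: it is counted only over the bonds that form or break (C2-C5 and C2-C9), not over those that only change their order, and 1 would mean that all of them have gone through the same share of their change in bond order. Reactant end of the path, transition state, product end: in that order, the sum of the Wiberg orders of the changing bonds that end at one atom: C3 (C3-C9 and C3-C5): 2.66, 2.56, 2.61, the transition state's neither the lowest nor the highest of the three by as much as 0.10; C5 (C2-C5 and C3-C5): 1.56, 1.43, 1.95, the transition state's the lowest of the three. For the migration of the ethyl group from the carbonyl carbon to the amino-bearing carbon the calculation gives a barrier in electronic energy above the minimum at the reactant end of the path at ωB97M-V/def2-TZVP//B3LYP-D3(BJ)/def2-SVP in the gas phase that comes to 86.0 kcal/mol.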